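Let us start with what the forecaster could see: the drawn structures, the list of bonds that change, and the question asked. It could see no number from the calculation. You get the same view:

`c1([C:1](=[CH2:3])[c:4]2ccc(s2)C(O)=O)cc2C(C)(C)CCC(c2cc1C)(C)C.C[CH:6]C>>c1(C)c([C:1]([CH2:3][CH:6](C)C)[c:4]2ccc(s2)C(=O)O)cc2c(C(C)(CCC2(C)C)C)c1`

The drawing shows an attack of a carbon radical at the unsubstituted end of a vinyl arene.

What can you read off the drawing? In the substrate, C1 and C3 share a double bond. C3 is the methylene carbon, and C1 carries the fused aryl ring and, through C4, the thiophene ring with its acid group. The isopropyl radical has its unpaired electron on C6. One bond forms, C3-C6, and C3-C1 turns into a single bond.

So what would you reason from there? The forecaster reasoned that attack at C3 should leave the unpaired electron on C1. It thought that the thiophene ring and the aryl ring should both stabilise that new radical. The forecaster also argued that the acid group on the thiophene should give the nucleophilic isopropyl radical some polar assistance. The forecaster concluded that a strongly exothermic step should have an early transition state with a long forming bond.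

And the barrier? The forecaster reasoned that the associated partners should pay a reduced free energy penalty compared with a true bimolecular encounter. It also reasoned that loose low-frequency motions should tighten at the transition state and add to the electronic barrier. Out of this the forecaster inferred one value for the free energy barrier and one for C3-C6 in the transition state.

Now for the calculation. For everything below, numbers mean gas-phase free energy (298 K, 1 atm, low modes after Grimme), measured from the complex of both partners. Coordinates and energies stem from OrbMol v2, a neural network potential.

How high is the climb? The addition faces a barrier that comes to 5.0 kcal/mol. The blind forecast of 7.0 kcal/mol for the barrier ended up 2.0 kcal/mol too high. Only one starting arrangement and conformer of the partners was followed.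

And what about the overall energy change? Here you have a reaction energy of -32.3 kcal/mol between the two end minima.

Now take the bonds one at a time. For the former double bond, the optimised structures give a C3-C1 length of 1.33 Å at the reactant end, a C3-C1 distance of 1.35 Å at the saddle point and a C3-C1 distance of 1.50 Å in the path's last minimum. Next, look at the link from C1 into the thiophene ring, where you find C1-C4 of length 1.47 Å at the reactant end of the path, a C1-C4 distance of 1.46 Å in the transition state and a C1-C4 distance of 1.39 Å at the path's product end.

What about the new bond? The calculation finds C3-C6 at 1.54 Å at the end of the path, and a C3-C6 distance of 2.40 Å in the transition state. The forecast of 2.35 Å for C3-C6 lay 0.05 Å too short. The potential was fitted to ωB97M-V in def2-TZVPD.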